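`COB(OC)[C:10]1=[CH:8][C@@H:4]2[CH:3]=[C:6](C)[C@H:2]1[O:7][C:1]2=O`

C4-C1 and C2-O7 are the bonds to break in `COB(OC)[C:10]1=[CH:8][C@@H:4]2[CH:3]=[C:6](C)[C@H:2]1[O:7][C:1]2=O>>COB(OC)[c:10]1[cH:2][c:6](C)[cH:3][cH:4][cH:8]1.O=[C:1]=[O:7]`. The step drawn here, read from left to right, is a retro-Diels-Alder loss of carbon dioxide from the bicyclic adduct of a 2-pyrone and an alkyne.

The left side is one molecule, with C2 and C4 as bridgeheads, each carrying one hydrogen. Three bridges join them: C10 and C8, linked by a double bond; C6 and C3, also linked by a double bond; and O7 with C1. C2 carries O7, and C4 carries C1. C1 is a carbonyl carbon, bonded to O7 and doubly bonded to its own second oxygen. One neighbour of C2 is C10, which bears the dimethoxyboryl group; the other ring neighbour is C6, which bears the methyl group. The carbons C2, C10, C8, C4, C3 and C6 make up a six-membered ring.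

The right side is two molecules. One is carbon dioxide, made of C1, O7 and the carbonyl oxygen. The other is a benzene ring built from those six carbons, with the dimethoxyboryl group on C10 and the methyl group on C6, and C2 lying between those two substituted carbons.

The product side has no new connection between atoms: every bonded pair there is already bonded on the left. O7-C1 rises to a double bond. C4-C3, C4-C8, C6-C2 and C2-C10, drawn single on the left, gain double-bond character. C3-C6 and C8-C10, drawn double on the left, become ring bonds of the benzene ring.

One set of geometries, optimised at B3LYP-D3(BJ)/def2-SVP, serves both levels; the energies are electronic, in the gas phase; each reaction energy is taken between the separate, relaxed molecules of the two sides. For this step the calculation gives a reaction energy of -42.2 kcal/mol at B3LYP-D3(BJ)/def2-SVP and of -47.2 kcal/mol at B3LYP-D3(BJ)/def2-TZVP; that is a shift of -5.0 kcal/mol. Over 367 counted steps of this class, the median shift is -5.2 kcal/mol and eight of ten fall between -6.1 kcal/mol and -4.8 kcal/mol; this step, one of those counted, lies inside that span. For a further step of this class, the estimate of the reaction energy at B3LYP-D3(BJ)/def2-TZVP is the value at B3LYP-D3(BJ)/def2-SVP less 5.2 kcal/mol, with a margin of 0.9 kcal/mol, that span's farthest reach from its median; such a margin covers the move from one level to the other and says nothing of the error left at the second. Worked on this step, -42.2 kcal/mol less 5.2 kcal/mol makes -47.4 kcal/mol; the value computed at B3LYP-D3(BJ)/def2-TZVP is -47.2 kcal/mol; the two values lie 0.2 kcal/mol apart, inside the margin. This step's reaction energy is better taken from ωB97M-V/def2-TZVP, which on the same geometries gives -38.5 kcal/mol.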